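Student: How high is the barrier of this step, and how close did a forecast made from the structures alone come to the calculation?

Let us begin with what the forecaster had in hand. It could see the structures and the bonds that change. It could see no number of the calculation. You can start from the same place, so take the drawing first: `O=c1o[cH:4][cH:8][cH:1][cH:5]1.CCO[C:7](C)=[CH2:2]>>CCO[C@@:7]1(C)[C@H:4]2OC(=O)[C@H:5]([CH:1]=[CH:8]2)[CH2:2]1`.

As drawn, from left to right, this step is a Diels-Alder reaction of a 2-pyrone with an alkene.

Partner A is `O=c1[cH:5][cH:1][cH:8][cH:4]o1`, which bears C1, C4, C5 and C8, and partner B is `[CH2:2]=[C:7](C)OCC`, which bears C2 and C7.

Now read the drawing slowly. Partner A is a six-membered ring that holds one oxygen atom and a carbonyl carbon. C4 stands next to the ring oxygen, and C5 stands next to the carbonyl carbon. In partner B, C2 is the methylene end, and C7 carries a methyl group and an ethoxy group. The two new bonds are C5-C2 and C4-C7. C2-C7 drops to a single bond, and the product has a double bond between C1 and C8. The ring oxygen and the carbonyl carbon end up together in one bridge of a bicyclic lactone.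

From that point on, the forecaster had to reason. The forecaster reasoned that the ethoxy oxygen would push density onto C2 and that the lactone carbonyl would pull density out of partner A. It reasoned that the two new bonds should not form in step. The forecaster expected C5-C2 to be the tighter contact at the saddle point and C4-C7 to stay stretched. It reasoned that C4-C7 would trail on account of the two groups on C7 and the ring oxygen beside C4. The forecaster argued that giving up the stabilization of the ring and building a quaternary centre at C7 would push the barrier up. It thought that the match of the partners and a concerted course should hold the barrier down. The forecaster judged that both forming bonds would still be long at the saddle point and that the transition state would be central.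

So what does the calculation say, item by item? Take the geometry of the saddle point, which has a single imaginary frequency of 535i cm-1. The optimised structure has C5-C2 measuring 2.13 Å at the transition state. The forecast of 2.12 Å for C5-C2 turned out 0.01 Å too short, which counts as a hit. Its partner contact appears as C4-C7 measuring 2.19 Å. For this contact, the forecast of 2.45 Å for C4-C7 turned out 0.26 Å too long. The path closes with C5-C2 measuring 1.56 Å at the product end of the path and C4-C7 measuring 1.56 Å.

Lengths are one measure, and electrons give us another. Here by bond order is meant the Wiberg bond order in the IAO basis, by charge the IAO charge, at B3LYP-D3(BJ)/def2-SVP. The saddle point carries C5-C2 with a bond order of 0.45 at the transition state and C4-C7 with a bond order of 0.37. Inside the ring of partner A we find C1-C8 with a bond order of 1.50, C5-C1 with a bond order of 1.31 and C8-C4 with a bond order of 1.35. Partner B contributes C2-C7 with a bond order of 1.35. Next, how far have the new bonds come? C5-C2 has covered 47% of the way to its product bond order, and C4-C7 has covered 40% of the way to its product bond order. The two forming bonds have made 43% of their change in bond order on average. As for the look of the saddle point, the blind forecast that the transition state would be central holds: the saddle point is central.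

That leaves the energies, and with them your question. Unless something else is named, barriers are counted from the complex of the two partners and given in electronic energy, in the gas phase, at ωB97M-V/def2-TZVP//B3LYP-D3(BJ)/def2-SVP. Begin with the isolated partners and their orbitals, where the gap from the HOMO of partner B to the LUMO of partner A at B3LYP-D3(BJ)/def2-SVP, 4.2 eV, is smaller than the gap from the HOMO of partner A to the LUMO of partner B at B3LYP-D3(BJ)/def2-SVP, 7.7 eV. Over the whole step, the calculation arrives at a reaction energy of -16.7 kcal/mol at ωB97M-V/def2-TZVP//B3LYP-D3(BJ)/def2-SVP in the gas phase, in electronic energy, between the minima at the two ends of the path. Now split the climb into its parts: the 26.6 kcal/mol of electronic energy to distort partner A, the 16.3 kcal/mol of electronic energy to distort partner B and the electronic interaction energy of -21.6 kcal/mol between them add up to the barrier of 21.3 kcal/mol in electronic energy above the separated molecules at B3LYP-D3(BJ)/def2-SVP in the gas phase. Finally, the height you asked about comes out as a barrier of 32.6 kcal/mol at ωB97M-V/def2-TZVP//B3LYP-D3(BJ)/def2-SVP in the gas phase, in electronic energy, above the complex of the two partners. The blind forecast of 22.0 kcal/mol for the barrier in electronic energy above the complex of the two partners at ωB97M-V/def2-TZVP//B3LYP-D3(BJ)/def2-SVP in the gas phase turned out 10.6 kcal/mol too low.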